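Start with the two molecules as drawn. In `FC(F)(F)[N+:7](=[O:9])[O-:3]`, N7 carries the trifluoromethyl group and two oxygens, with O9 drawn double-bonded, O3 drawn with the negative charge and the positive charge on N7. In `COC(=O)[CH:6]=[CH2:2]`, methyl acrylate, C6 bears the methyl ester group and is double-bonded to C2, a bare methylene end. The whole change is `FC(F)(F)[N+:7](=[O:9])[O-:3].COC(=O)[CH:6]=[CH2:2]>>COC(=O)[C@@H:6]1[O:3][N:7](C(F)(F)F)[O:9][CH2:2]1`. O9-C2 forms and O3-C6 forms, so N7, O3, C6, C2 and O9 close into a five-membered ring. O9-N7 drops to a single bond, and C2-C6 drops to a single bond. In the ring the trifluoromethyl group stays on N7 and the ester group stays on C6.

The fork lies in the approach alone, exo or endo. Both paths make the same two bonds with the same pairing of oxygens and carbons. The exo path leads to `COC(=O)[C@H:6]1[CH2:2][O:9][N:7](C(F)(F)F)[O:3]1` and the endo path to `COC(=O)[C@@H:6]1[CH2:2][O:9][N:7](C(F)(F)F)[O:3]1`, but these two drawings are mirror images, and each path gives both enantiomers.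

The forecaster reasoned that overlap between the ester carbonyl and the nitro fragment would be weak. It argued that the orbitals on the nitro oxygens and nitrogen would be low-lying and contracted. That would leave little density to share with the ester in an endo arrangement. The forecaster pictured the ester oxygens brought toward the trifluoromethyl group on the endo path. That contact would be repulsive between negatively polarised oxygens and fluorines. On the exo path the ester group would point away into empty space. The forecaster expected that the exo path would have the lower barrier, and it guessed a size for the gap.

The level is ωB97M-V/def2-TZVP//B3LYP-D3(BJ)/def2-SVP in the gas phase and the energies are given in electronic energy, unless something else is named; a barrier is counted from the separated molecules. The blind forecast that the exo path would have the lower barrier holds: the barrier in electronic energy above the separated molecules at ωB97M-V/def2-TZVP//B3LYP-D3(BJ)/def2-SVP in the gas phase on the endo path, 22.5 kcal/mol, is higher than that on the exo path, 21.4 kcal/mol. On the size of the gap, the blind forecast of 1.2 kcal/mol for the gap by which the exo path would lie below the other, both barriers taken in electronic energy above the separated molecules at ωB97M-V/def2-TZVP//B3LYP-D3(BJ)/def2-SVP in the gas phase, came out 0.1 kcal/mol too large, which counts as a hit. In the calculation, the exo path is favoured over the endo path, of the paths computed, and the barrier in electronic energy above the separated molecules at ωB97M-V/def2-TZVP//B3LYP-D3(BJ)/def2-SVP in the gas phase of the endo path lies 1.1 kcal/mol above that of the exo path.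

Now the saddle points themselves. At both of them the reacting atoms form a ring of five atoms, and in both the ester carbonyl group is s-cis to the reacting C2-C6 double bond. The bond orders are of Wiberg's kind, in the IAO basis, at B3LYP-D3(BJ)/def2-SVP. The transition state is central in both paths, and the two paths are about the same in the O9-C2 distance, the share of its change in bond order that O9-C2 has made and the share of its change in bond order that O3-C6 has made, all at the transition state.

Next, the two new bonds inside each structure. O9-C2 at the exo transition state, 1.88 Å, is shorter than O3-C6, 2.03 Å. O3-C6 at the endo transition state, 1.98 Å, is longer than O9-C2, 1.85 Å. Setting the two structures side by side at the ester-bearing carbon, O3-C6 at the exo transition state, 2.03 Å, is longer than that bond at the endo transition state, 1.98 Å.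

Then the far side of the saddle points, where each path arrives at the product ring. The reaction energy in electronic energy between the separate, relaxed molecules of the two sides at ωB97M-V/def2-TZVP//B3LYP-D3(BJ)/def2-SVP in the gas phase on the exo path, -18.0 kcal/mol, and that on the endo path, -18.0 kcal/mol, are about the same. Finally, a look at the barriers from the level of the geometries: the barrier in electronic energy above the separated molecules at B3LYP-D3(BJ)/def2-SVP in the gas phase on the exo path, 15.7 kcal/mol, and that on the endo path, 16.4 kcal/mol, are about the same.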